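`F[C:4]([CH:9]=[CH2:3])=[CH2:5].O=C[CH:8]=[CH2:6]`

Two carbon-carbon bonds have to be made in this step: C3-C6 forms and C5-C8 forms. The partners are the fluorinated diene `F[C:4]([CH:9]=[CH2:3])=[CH2:5]` and the aldehyde-bearing alkene `O=C[CH:8]=[CH2:6]`. C3 and C5 are the two methylene ends of the diene; C4 carries the fluorine. C6 is the methylene end of the alkene, and C8 carries the aldehyde group. As the new bonds close, C3-C9 drops to a single bond, C4-C5 drops to a single bond, and C6-C8 drops to a single bond, while C9-C4 rises to a double bond. The product `O=C[C@H:8]1[CH2:5][C:4](F)=[CH:9][CH2:3][CH2:6]1` is a cyclohexene in which the fluorine stands on the remaining double bond. At the saddle point the reacting atoms form a ring of six atoms, with the diene s-cis and the approach exo. This saddle point and the minima on both sides of it were optimised at B3LYP-D3(BJ)/def2-SVP in the gas phase; every other level enters as a single point on those structures. How high is the barrier at the level of the geometry? What does each of the other levels give for it? How does the reaction energy come out at each level? A convention is needed before any energy is named: unless something else is named, an energy here is an electronic energy at B3LYP-D3(BJ)/def2-SVP in the gas phase, and a barrier is counted from the separated molecules. For the climb to the saddle point, the calculation yields a 12.0 kcal/mol barrier in electronic energy above the separated molecules at B3LYP-D3(BJ)/def2-SVP in the gas phase. The single points come next, one name after another. The series opens with a 19.2 kcal/mol barrier in electronic energy above the separated molecules at B3LYP/6-31G(d)//B3LYP-D3(BJ)/def2-SVP in the gas phase. Next stands a 19.9 kcal/mol barrier in electronic energy above the separated molecules at B3LYP/def2-SVP//B3LYP-D3(BJ)/def2-SVP in the gas phase. It is succeeded by a 15.4 kcal/mol barrier in electronic energy above the separated molecules at B3LYP-D3(BJ)/def2-TZVP//B3LYP-D3(BJ)/def2-SVP in the gas phase. Then comes a 12.2 kcal/mol barrier in electronic energy above the separated molecules at PBE0-D3(BJ)/def2-TZVP//B3LYP-D3(BJ)/def2-SVP in the gas phase. The series of barriers ends with a 19.1 kcal/mol barrier in electronic energy above the separated molecules at ωB97M-V/def2-TZVP//B3LYP-D3(BJ)/def2-SVP in the gas phase.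

The reaction energies are told in the same order. The optimised structures have a -45.0 kcal/mol reaction energy in electronic energy between the separate, relaxed molecules of the two sides at B3LYP-D3(BJ)/def2-SVP in the gas phase. The single points give a -38.1 kcal/mol reaction energy in electronic energy between the separate, relaxed molecules of the two sides at B3LYP/6-31G(d)//B3LYP-D3(BJ)/def2-SVP in the gas phase and a -38.4 kcal/mol reaction energy in electronic energy between the separate, relaxed molecules of the two sides at B3LYP/def2-SVP//B3LYP-D3(BJ)/def2-SVP in the gas phase. They are succeeded by a -37.3 kcal/mol reaction energy in electronic energy between the separate, relaxed molecules of the two sides at B3LYP-D3(BJ)/def2-TZVP//B3LYP-D3(BJ)/def2-SVP in the gas phase and a -49.4 kcal/mol reaction energy in electronic energy between the separate, relaxed molecules of the two sides at PBE0-D3(BJ)/def2-TZVP//B3LYP-D3(BJ)/def2-SVP in the gas phase. The remaining value is a -45.7 kcal/mol reaction energy in electronic energy between the separate, relaxed molecules of the two sides at ωB97M-V/def2-TZVP//B3LYP-D3(BJ)/def2-SVP in the gas phase.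

Now the shifts of the barrier. Going from B3LYP-D3(BJ)/def2-SVP to B3LYP/6-31G(d)//B3LYP-D3(BJ)/def2-SVP, in electronic energy in the gas phase, raises the barrier, counted from the separated molecules, by 7.3 kcal/mol. As for the dispersion term, at B3LYP-D3(BJ)/def2-SVP, in electronic energy, the D3(BJ) dispersion term lowers the barrier, counted from the separated molecules, by 7.9 kcal/mol. Going from B3LYP-D3(BJ)/def2-SVP to B3LYP-D3(BJ)/def2-TZVP//B3LYP-D3(BJ)/def2-SVP, in electronic energy in the gas phase, raises the barrier, counted from the separated molecules, by 3.4 kcal/mol. Going from B3LYP-D3(BJ)/def2-SVP to PBE0-D3(BJ)/def2-TZVP//B3LYP-D3(BJ)/def2-SVP, in electronic energy in the gas phase, moves the barrier, counted from the separated molecules, by 0.3 kcal/mol, which counts as about the same. Going from B3LYP-D3(BJ)/def2-SVP to ωB97M-V/def2-TZVP//B3LYP-D3(BJ)/def2-SVP, in electronic energy in the gas phase, raises the barrier, counted from the separated molecules, by 7.1 kcal/mol.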